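Start with what sits on the reacting atoms in the drawing: `C1CC1[N+:1](=[CH2:2])[O-:5].CS(=O)(=O)[C:7]#[N:8]>>CS(=O)(=O)[C:7]1=[N:8][CH2:2][N:1](C2CC2)[O:5]1`. On the left stands `[CH2:2]=[N+:1]([O-:5])C1CC1`, and N1 carries three things: the cyclopropyl group, a double bond to C2 and a single bond to O5. C2 is a bare methylene end, with two hydrogens and no carbon on it. N1 bears the formal plus charge and O5 the formal minus charge, and O5 has nothing else attached. The partner is `CS(=O)(=O)[C:7]#[N:8]`, in which C7 and N8 share a triple bond. C7 holds the methylsulfonyl group through its sulfur, and N8 is the open end of the triple bond, with no substituent at all. The sulfur carries two oxygens and a methyl group, and none of these atoms is among the reacting ones.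

As drawn, from left to right, this step is a 1,3-dipolar cycloaddition of a nitrone to a nitrile.

Now follow the atoms into `CS(=O)(=O)[C:7]1=[N:8][CH2:2][N:1](C2CC2)[O:5]1`. C2 and N8 are joined by a new bond, and O5 and C7 are joined by another new bond; these are the two bonds that form. C2-N1 drops to a single bond. N8-C7 goes from a triple to a double bond. N1-O5 is drawn as a single bond on both sides, and the formal charges on N1 and O5 are gone from the product. Every atom of the two partners is still there, so the partners simply add to each other.

Walk around the new ring of the product: C7, N8, C2, N1, O5 and back to C7. C7 keeps the methylsulfonyl group and now stands between N8 and O5. N1 keeps the cyclopropyl group and stands between C2 and O5. C2 keeps its two hydrogens and stands between N1 and N8. At the saddle point the reacting atoms form a ring of five atoms. From that saddle point a path was followed down to both ends. How far have C2-N8 and O5-C7 come at the saddle point, and where does this step stand among its like?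

Energies are electronic, at B3LYP-D3(BJ)/def2-SVP in the gas phase, counted from the complex of the two partners; how far a bond has come means the share made of its change in Wiberg bond order between the path's two ends. The step has a barrier of 14.1 kcal/mol and a reaction energy of -16.3 kcal/mol. At the saddle point C2-N8 measures 2.07 Å (bond order 0.39) and O5-C7 measures 1.79 Å (bond order 0.49). There the two forming bonds have come 41% of their way on the mean; in its class, 57 steps computed alike, the median is 40% and eight of ten lie between 36% and 42%: this step lies at the upper edge of that span, within a point of its end. Cut in two at their median reaction energy, -16.6 kcal/mol, these steps part so: the more downhill half has its saddle points at a median of 39%, the other half at 41%: in this class the bonds have come less far at the saddle points of the more downhill steps; this step is of the less downhill half. Over 154 classes computed alike the classes' saddle points lie at a median of 26% in the most downhill third of the classes, by their median reaction energies (-108.0 kcal/mol to -35.0 kcal/mol), of 39% in the middle third and of 51% in the third at the uphill end (-10.0 kcal/mol to +38.3 kcal/mol); this step's class, at -16.6 kcal/mol, stands in the middle third; for related steps textbooks know this direction, the more downhill the earlier the saddle point, as the Hammond postulate. On a next step of this step's class allow for 4 points to either side of the class's median: eight of ten or more of its steps lie within that; less far the more downhill that next step is.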